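`N#Cc1cccc([C:5]#[N+:3][O-:1])c1.C[C:8]#[C:7]CO`

One group changes, and only one. The carbon C5 carries a 3-cyanophenyl group in `N#Cc1cccc(C#[N+][O-])c1` and an isopropyl group in `CC(C)C#[N+][O-]`. The partner is `CC#CCO` in both reactions. I write out the 3-cyanophenyl case: `N#Cc1cccc([C:5]#[N+:3][O-:1])c1.C[C:8]#[C:7]CO>>C[c:8]1[o:1][n:3][c:5](-c2cccc(C#N)c2)[c:7]1CO`. I read the atoms off this drawing. C7 carries the hydroxymethyl group and C8 carries the methyl group. C5-C7 forms. O1-C8 forms. The chain O1, N3, C5 and the pair C7, C8 make up the product ring, and I count five atoms in it. The varied group therefore sits directly on an atom that gains a bond. O1 stands two bonds away from C5.

Now my questions. What does the change on C5 do to the barrier? What happens to C5-C7, the new bond on that same atom? What happens to O1-C8, at the far side of the ring? And where does each reaction end?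

I need energies now. Unless the sentence names something else, read every energy as electronic energy at ωB97M-V/def2-TZVP on geometries from B3LYP-D3(BJ)/def2-SVP in the gas phase and every barrier as measured from the separated molecules. I start with the barrier, and in the calculation from the isopropyl member to the 3-cyanophenyl member the barrier in electronic energy above the separated molecules at ωB97M-V/def2-TZVP//B3LYP-D3(BJ)/def2-SVP in the gas phase goes down by 1.3 kcal/mol, from 15.1 kcal/mol to 13.8 kcal/mol.

Next I look at the transition states. In each one the reacting atoms form a ring of five atoms. I also need a scale for bond change. The bond orders are of Wiberg's kind, in the IAO basis, at B3LYP-D3(BJ)/def2-SVP. I place each saddle point on the path: the transition state is early in both members.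

I take the bond on the changed atom now, with its partner beside it. The isopropyl member shows 2.25 Å for C5-C7 and 2.33 Å for O1-C8 at the transition state of the isopropyl member. The 3-cyanophenyl member shows 2.28 Å for C5-C7 and 2.29 Å for O1-C8 at the transition state of the 3-cyanophenyl member. I set the two side by side: the two members are about the same in the C5-C7 distance, the mean share of their change in bond order that the two forming bonds have made and the synchronicity, all at the transition state.

That leaves the bond on the other side of the ring. I commit to O1-C8 as the distance to compare. In the optimised structures, O1-C8 at the transition state of the 3-cyanophenyl member, 2.29 Å, is shorter than that bond at the transition state of the isopropyl member, 2.33 Å.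

Where does each reaction end? Both products hold the finished five-membered ring, with the two new bonds in place. The computed end points are clear: the reaction energy in electronic energy between the separate, relaxed molecules of the two sides at ωB97M-V/def2-TZVP//B3LYP-D3(BJ)/def2-SVP in the gas phase for the 3-cyanophenyl member, -87.4 kcal/mol, is lower than that for the isopropyl member, -84.7 kcal/mol.

One step remains for me. I return to the barrier and read it on the method that built the geometries. Here the barrier in electronic energy above the separated molecules at B3LYP-D3(BJ)/def2-SVP in the gas phase for the 3-cyanophenyl member, 8.1 kcal/mol, is lower than that for the isopropyl member, 10.6 kcal/mol.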